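`CC/[CH:6]=[CH:2]/[CH:4]=[O:7].CO/[CH:9]=[CH:5]\C`

I read the drawing first. C6 carries an ethyl group. C5 carries a methyl group. C9 carries a methoxy group. C6 is double-bonded to C2, and C4 is double-bonded to O7. C2 and C4 are joined by a single bond. C9 is double-bonded to C5.

Here is the whole step: `CC/[CH:6]=[CH:2]/[CH:4]=[O:7].CO/[CH:9]=[CH:5]\C>>CC[C@@H:6]1[CH:2]=[CH:4][O:7][C@@H:9](OC)[C@H:5]1C`.

As drawn, from left to right, this step is a hetero-Diels-Alder reaction of a heterodiene with an alkene.

Two bonds form: C6-C5 and O7-C9. They close a ring of six atoms, which I read as C6, C2, C4, O7, C9 and C5. C2-C4 rises to a double bond. C6-C2, C4-O7 and C5-C9 each drop to a single bond.

The forecaster reasoned that the methoxy group would push electron density onto C5. It expected C5 to be the nucleophilic end of that partner. The forecaster assumed that C6 would carry the largest coefficient of the accepting orbital. So C6-C5 should change first. O7-C9 should trail, since O7 would be a weak nucleophilic end. The forecaster expected one stage. It reasoned that the methoxy oxygen would ease a positive charge on C9 but would fall short of giving a separate charged minimum. The forecaster judged that the transition state should be central, since C6-C5 should be substantially formed there. For the barrier it reasoned that these partners would lack strong polarization, and it guessed a figure from that.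

Now I walk the path from the reactant end toward the product end. Two conventions come first. The setting, unless another is named: electronic energy, B3LYP-D3(BJ)/def2-SVP, the gas phase, with a barrier measured from the complex of the two partners. The path computed for this step runs through the exo saddle point. By bond order is meant the Wiberg bond order in the IAO basis.

Where does the transition state lie? 44% of the stretch of the path in which the bonds change lies before the transition state. I look at C6-C5 and O7-C9 there. The point at 44% of the stretch of the path in which the bonds change has an electronic energy at B3LYP-D3(BJ)/def2-SVP in the gas phase of 21.5 kcal/mol above the complex of the two partners, with 2.03 Å for C6-C5 (bond order 0.50), 2.25 Å for O7-C9 (0.23).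

How high is the climb? The calculation gives a barrier of 25.0 kcal/mol above the complex of the two partners, in electronic energy at ωB97M-V/def2-TZVP//B3LYP-D3(BJ)/def2-SVP in the gas phase. Beside it stands a barrier of 21.5 kcal/mol above the complex of the two partners, in electronic energy at B3LYP-D3(BJ)/def2-SVP in the gas phase. The blind forecast of 22.0 kcal/mol for the barrier in electronic energy above the complex of the two partners at B3LYP-D3(BJ)/def2-SVP in the gas phase came out 0.5 kcal/mol too high, which counts as a hit.

Which bond is further along at the transition state? C6-C5 is further along than O7-C9 at the transition state. As for the place of that saddle point, the blind forecast that the transition state would be central does not hold: the two forming bonds have made 38% of their change in bond order at the transition state, on average: by that measure (under 40% early, over 60% late) it is early; where it lies on the way, in per cent of the stretch, is another measure.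

Do the bonds change together or one after the other? The blind forecast that C6-C5 would change before O7-C9 along the path holds: along the path C6-C5 changes before O7-C9. Where does each bond reach its midpoint? C6-C5 reaches half of its change at 44% of the stretch of the path in which the bonds change, and O7-C9 reaches half of its change at 65% of that stretch.

Does the path have one stage or two? The blind forecast that the path would run in one stage holds: along the path the bonds change in one stage.

I turn to C6-C5 and O7-C9 once more. The point at 99% of the stretch of the path in which the bonds change has an electronic energy at B3LYP-D3(BJ)/def2-SVP in the gas phase of 11.4 kcal/mol below the complex of the two partners, with 1.56 Å for C6-C5 (bond order 0.96), 1.54 Å for O7-C9 (0.84). The point at 99% of that stretch is not the path's end: its energy stands 13.9 kcal/mol above the minimum at the product end of the path. The step has a reaction energy that comes to -25.3 kcal/mol between the minima at the two ends of the path, in electronic energy at B3LYP-D3(BJ)/def2-SVP in the gas phase.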